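Let us put the step on the board, `Cl[C:6]1=[CH:5][CH:2]=[CH:8]C1.C1COC([CH:1]=[O:9])O1>>Cl[C@@:6]12C[C@@H:8]([CH:2]=[CH:5]1)[C@H:1](C1OCCO1)[O:9]2`, and start with the two bonds that have to be made, C8-C1 and C6-O9. As drawn, from left to right, this step is a hetero-Diels-Alder reaction of a diene with a heterodienophile. We read the drawing atom by atom. C6, C5, C2 and C8 are the four carbons of the diene unit in the five-membered ring, and C6 carries the chlorine. C1 and O9 are the carbon and the oxygen of the aldehyde group in the partner. C1-O9 drops to a single bond. C8-C2 and C5-C6 each drop to a single bond, and C2-C5 rises to a double bond. In the product, `Cl[C@:6]12[CH:5]=[CH:2][C@H:8](C1)[C@H:1](C1OCCO1)[O:9]2`, C6 still holds the chlorine and is now bonded to O9 as well.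

The saddle point in front of us is the exo one, and its reacting atoms form a ring of six atoms. We have it, along with the minima on both sides, as optimised at B3LYP-D3(BJ)/def2-SVP. Every other level here is a single point on those geometries. How high is this saddle point, what does the whole step come to, and how far do those numbers differ from level to level?

We need a convention for the board: unless something else is named, barriers are counted from the separated molecules and given in electronic energy, in the gas phase, at B3LYP-D3(BJ)/def2-SVP. For the height of the saddle point, the calculation gives a 9.0 kcal/mol barrier at B3LYP-D3(BJ)/def2-SVP in the gas phase, in electronic energy, above the separated molecules. For the whole step, we write down a reaction energy of -16.6 kcal/mol at B3LYP-D3(BJ)/def2-SVP in the gas phase, in electronic energy, between the separate, relaxed molecules of the two sides.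

Now we take those structures to a second column on the board. The saddle point comes out with an 8.9 kcal/mol barrier at B3LYP-D3(BJ)/6-31G(d)//B3LYP-D3(BJ)/def2-SVP in the gas phase, in electronic energy, above the separated molecules. For the whole step, we now have a reaction energy of -16.7 kcal/mol at B3LYP-D3(BJ)/6-31G(d)//B3LYP-D3(BJ)/def2-SVP in the gas phase, in electronic energy, between the separate, relaxed molecules of the two sides. Going from B3LYP-D3(BJ)/def2-SVP to B3LYP-D3(BJ)/6-31G(d)//B3LYP-D3(BJ)/def2-SVP, in electronic energy in the gas phase, moves the barrier, counted from the separated molecules, by 0.1 kcal/mol: the two values count as about the same.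

The next column on the board is a further single point on those structures. Here the saddle point carries a 13.3 kcal/mol barrier at M06-2X/6-311+G(d,p)//B3LYP-D3(BJ)/def2-SVP in the gas phase, in electronic energy, above the separated molecules. The whole step stands at a reaction energy of -19.1 kcal/mol at M06-2X/6-311+G(d,p)//B3LYP-D3(BJ)/def2-SVP in the gas phase, in electronic energy, between the separate, relaxed molecules of the two sides. Going from B3LYP-D3(BJ)/def2-SVP to M06-2X/6-311+G(d,p)//B3LYP-D3(BJ)/def2-SVP, in electronic energy in the gas phase, raises the barrier, counted from the separated molecules, by 4.3 kcal/mol.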